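`CS[c:4]1o[cH:3][cH:8][cH:1]1.C1COC([CH:7]=[O:9])O1`

Let us start with what sits on the reacting atoms. In the five-membered ring, C4 carries the methylthio group and C3 carries only a hydrogen, and both are bonded to the ring oxygen. On the other molecule, C7 is an aldehyde carbon, double-bonded to O9, and it also carries a dioxolane ring. We write the step as `CS[c:4]1o[cH:3][cH:8][cH:1]1.C1COC([CH:7]=[O:9])O1>>CS[C@:4]12O[C@H:3]([CH:8]=[CH:1]1)[O:9][C@H:7]2C1OCCO1`.

The step drawn here, read from left to right, is a hetero-Diels-Alder reaction of a diene with a heterodienophile.

Two bonds form, C4-C7 and C3-O9. C7-O9 drops to a single bond, C4-C1 and C8-C3 drop to single bonds, and C1-C8 rises to a double bond. The path we follow is exo, and its reacting atoms form a ring of six atoms.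

What should this cost? The forecaster reasoned that the aldehyde was an unactivated dienophile. It reasoned that the furan ring must surrender its aromatic sextet. It expected both to add to the barrier.

And where should the step end? The forecaster reasoned that two pi bonds were traded for two sigma bonds, and it thought that the strong carbonyl pi bond would erode the driving force. It concluded that the product would lie slightly below the separated molecules.

For what follows, here the level is ωB97M-V/def2-TZVP//B3LYP-D3(BJ)/def2-SVP in the gas phase, energies are told in electronic energy and a barrier is measured from the separated molecules, save where something else is named. The calculation gives a barrier of 22.1 kcal/mol in electronic energy above the separated molecules at ωB97M-V/def2-TZVP//B3LYP-D3(BJ)/def2-SVP in the gas phase. The blind forecast of 27.0 kcal/mol for the barrier in electronic energy above the separated molecules at ωB97M-V/def2-TZVP//B3LYP-D3(BJ)/def2-SVP in the gas phase turned out 4.9 kcal/mol too high.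

That count starts from two molecules apart from each other. The path itself starts at a minimum, the complex of the two partners, and from there we read a barrier of 28.4 kcal/mol in electronic energy above the complex of the two partners at ωB97M-V/def2-TZVP//B3LYP-D3(BJ)/def2-SVP in the gas phase. How far apart do the two zeros lie? Counted from the complex of the two partners the barrier in electronic energy at B3LYP-D3(BJ)/def2-SVP in the gas phase is 9.4 kcal/mol higher than counted from the separated molecules. Keep basis-set superposition in mind: with a double-zeta basis, partners that sit close use each other's basis functions, so the complex and the saddle point both come out a few kcal/mol too low relative to the separated molecules.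

Next we leave the structures alone and change only the method. Level after level on the same structures (the saddle point and the minima on both sides, from B3LYP-D3(BJ)/def2-SVP), the barrier in electronic energy above the separated molecules in the gas phase reads 18.4 kcal/mol at B3LYP-D3(BJ)/def2-SVP, 20.8 kcal/mol at M06-2X/6-311+G(d,p), 20.1 kcal/mol at PBE0-D3(BJ)/def2-TZVP, 26.2 kcal/mol at ωB97X-D/def2-TZVP and 22.1 kcal/mol at ωB97M-V/def2-TZVP. Set against B3LYP-D3(BJ)/def2-SVP, M06-2X/6-311+G(d,p)//B3LYP-D3(BJ)/def2-SVP raises the barrier, counted from the separated molecules, by 2.4 kcal/mol; both barriers are in electronic energy in the gas phase. In the same way, set against B3LYP-D3(BJ)/def2-SVP, PBE0-D3(BJ)/def2-TZVP//B3LYP-D3(BJ)/def2-SVP raises the barrier, counted from the separated molecules, by 1.7 kcal/mol; both barriers are in electronic energy in the gas phase. And set against B3LYP-D3(BJ)/def2-SVP, ωB97X-D/def2-TZVP//B3LYP-D3(BJ)/def2-SVP raises the barrier, counted from the separated molecules, by 7.8 kcal/mol; both barriers are in electronic energy in the gas phase.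

Where does the step lead? The path ends with a reaction energy of 5.0 kcal/mol in electronic energy between the minima at the two ends of the path at ωB97M-V/def2-TZVP//B3LYP-D3(BJ)/def2-SVP in the gas phase. We also have a reaction energy of 10.5 kcal/mol in electronic energy between the minima at the two ends of the path at B3LYP-D3(BJ)/def2-SVP in the gas phase. We then have a reaction energy of -1.3 kcal/mol in electronic energy between the separate, relaxed molecules of the two sides at ωB97M-V/def2-TZVP//B3LYP-D3(BJ)/def2-SVP in the gas phase. The blind forecast of -4.0 kcal/mol for the reaction energy in electronic energy between the separate, relaxed molecules of the two sides at ωB97M-V/def2-TZVP//B3LYP-D3(BJ)/def2-SVP in the gas phase turned out 2.7 kcal/mol too low.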